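The forecaster had the two structures and the list of bonds that change. It had no number from the calculation. This is the step as drawn: `C/[C:2]([CH3:4])=[CH:6]/[CH:9]=[N:5]/c1ccc([N+](=O)[O-])cc1>>C[C:2](=[CH2:4])/[CH:6]=[CH:9]\[NH:5]c1ccc([N+](=O)[O-])cc1`.

Reading the left side, C2 carries two methyl groups, and one of them is C4 with its hydrogen H4. C2 is double-bonded to C6, C6 is joined by a single bond to C9, and C9 is double-bonded to N5, which carries the nitrophenyl ring. On the right side, the former H4 sits on N5 and C4 has become a methylene end. H4-C4 breaks and H4-N5 forms. Along the chain, C4-C2 rises to a double bond and C6-C9 rises to a double bond, while C2-C6 drops to a single bond and C9-N5 drops to a single bond.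

The step drawn here, read from left to right, is a [1,5] sigmatropic shift of hydrogen from a methyl group, cis to the imine carbon and facing the lone pair of nitrogen, to the nitrogen of a 1-azadiene, giving a dienamine.

What can a chemist make of this from the drawing alone? The forecaster reasoned that the barrier would come from a strong carbon-hydrogen bond at an unactivated methyl group, but that premise is mistaken: the C4 methyl is allylic, which weakens the bond. The forecaster argued that nitrogen should help somewhat. Its lone pair and its higher electronegativity should make it a better hydrogen acceptor than carbon. The forecaster expected a barrier lower than for an all-carbon shift of this kind. The forecaster judged that the product would keep a conjugated system, and it expected a central transition state. The hydrogen should be roughly shared between its two neighbours at that point. The forecaster assumed a shorter equilibrium length for the bond to N5, and it expected that bond to be the shorter of the two at the saddle point.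

Now the calculation, and the climb comes first. Unless something else is named, an energy here is a free energy (low modes after Grimme, 1 M) at B3LYP-D3(BJ)/def2-TZVP on geometries from B3LYP-D3(BJ)/def2-SVP in the gas phase, and a barrier is counted from the reactant at its lowest located minimum. On the geometries optimised at B3LYP-D3(BJ)/def2-SVP, the saddle point's and those of the minima on both sides, the barrier in free energy (low modes after Grimme, 1 M) above the reactant at its lowest located minimum in the gas phase comes to 22.5 kcal/mol at B3LYP-D3(BJ)/def2-SVP, 27.9 kcal/mol at M06-2X/6-31G(d), 25.8 kcal/mol at M06-2X/def2-TZVP, 24.1 kcal/mol at ωB97X-D/def2-SVP and 24.1 kcal/mol at B3LYP-D3(BJ)/def2-TZVP. The blind forecast of 31.0 kcal/mol for the barrier in free energy (low modes after Grimme, 1 M) above the reactant at its lowest located minimum at B3LYP-D3(BJ)/def2-TZVP//B3LYP-D3(BJ)/def2-SVP in the gas phase lies 6.9 kcal/mol over the calculated value.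

Across the whole step the calculation has a 1.9 kcal/mol reaction energy in free energy (low modes after Grimme, 1 M) between the separate, relaxed molecules of the two sides at B3LYP-D3(BJ)/def2-TZVP//B3LYP-D3(BJ)/def2-SVP in the gas phase.

Does a surrounding medium change the climb? Going from the gas phase to the SMD (solvation model based on density) continuum model of acetonitrile at B3LYP-D3(BJ)/def2-SVP, in electronic energy, moves the barrier, counted from the reactant at its lowest located minimum, by 0.0 kcal/mol, which counts as about the same. Going from the gas phase to the SMD (solvation model based on density) continuum model of toluene at B3LYP-D3(BJ)/def2-SVP, in electronic energy, moves the barrier, counted from the reactant at its lowest located minimum, by 0.0 kcal/mol, which counts as about the same.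

The next question is where the hydrogen sits on its way across. For the breaking bond, the optimised structures have an H4-C4 distance of 1.10 Å at the reactant end of the path and an H4-C4 distance of 1.39 Å at the transition state. The forecast of 1.38 Å for H4-C4 is 0.01 Å shorter than the calculated value and counts as a hit.

On the nitrogen side, the forming bond comes with an H4-N5 distance of 1.33 Å and an H4-N5 distance of 1.02 Å at the product end of the path. The blind forecast of 1.32 Å for H4-N5 at the transition state is 0.01 Å shorter than the calculated value and counts as a hit.

Distances are one view of the saddle point, and the electrons give another. The bond orders are of Wiberg's kind, in the IAO basis and the charges are IAO charges, at B3LYP-D3(BJ)/def2-SVP. The two bonds to the moving hydrogen show H4-C4 with a bond order of 0.45 at the transition state and H4-N5 with a bond order of 0.43. The two chain bonds that end up double show C4-C2 with a bond order of 1.34 and C6-C9 with a bond order of 1.39. The two chain bonds that end up single show C2-C6 with a bond order of 1.40 and C9-N5 with a bond order of 1.45.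

The charges on the three atoms at the centre of the shift can be read in pairs. The moving hydrogen has 0.16 e on H4 at the reactant end of the path and 0.22 e on H4 at the transition state. The carbon it leaves has -0.40 e on C4 at the reactant end of the path and -0.45 e on C4 at the transition state. The nitrogen that receives it has -0.28 e on N5 at the reactant end of the path and -0.24 e on N5 at the transition state.

How far along the path does the saddle point stand? H4-C4 stands at 53% of its change in bond order, and H4-N5 stands at 49% of its change in bond order. At the transition state, H4-C4 and H4-N5 are about equally far along. On average the two forming and breaking bonds stand at 51% of their change in bond order at the transition state. Along the path the bonds change in one stage. The blind forecast that the transition state would be central holds: the transition state is central.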